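`C[Se:9]c1ccc(F)cc1.C[C:5](=[O:2])[O:3][OH:4]`

Se9-O4 and H4-O2 have to be made, and O4-H4 and O4-O3 have to be broken, in `C[Se:9]c1ccc(F)cc1.C[C:5](=[O:2])[O:3][OH:4]>>C[Se@@:9](c1ccc(F)cc1)=[O:4].C[C:5]([OH:2])=[O:3]`.

The step drawn here, read from left to right, is an oxidation of a selenide to the selenoxide by a peracid.

What are the two molecules on the left? The selenide `C[Se:9]c1ccc(F)cc1` has Se9 bonded to a methyl group and to a benzene ring, and that ring bears a fluorine atom para to selenium. The peracid `C[C:5](=[O:2])[O:3][OH:4]` is peracetic acid: C5 carries a methyl group, a double bond to O2 and a single bond to O3, and O3 is linked to O4, the oxygen that bears H4.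

What stands on the right? The selenoxide `C[Se@:9](=[O:4])c1ccc(F)cc1` has O4 drawn with a double bond to Se9, beside the methyl group and the fluorinated ring, and the drawing gives Se9 a defined configuration. The second product, `CC(=O)O`, is acetic acid.

Where do the two moving atoms end up? O4 passes from O3 to Se9, and it ends with selenium as its only partner. H4 passes from O4 to O2, which becomes the hydroxyl oxygen of the acid.

What happens at C5? O3-C5 rises to a double bond, and C5-O2 drops to a single bond.

All energies are electronic energies in the gas phase; each reaction energy is taken between the separate, relaxed molecules of the two sides; both levels are run on one set of geometries, from B3LYP-D3(BJ)/def2-SVP.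

This step's reaction energy is -23.9 kcal/mol at B3LYP/def2-SVP and -24.9 kcal/mol at B3LYP-D3(BJ)/def2-SVP; that is a shift of -1.0 kcal/mol.

In this class, with 47 steps counted, the shift has its median at -1.1 kcal/mol; -1.8 kcal/mol to -0.9 kcal/mol holds eight of ten; this step, one of those counted, lies inside that span.

Given a further step of the class, take 1.1 kcal/mol off the value at B3LYP/def2-SVP, and the result estimates that step's reaction energy at B3LYP-D3(BJ)/def2-SVP, usually to within 0.7 kcal/mol, as far as that span reaches from the median; the margin tells how well the one level can stand in for the other in this class, not how accurate either is; in this class the margin exceeds half of the median shift (0.7 kcal/mol against 1.1 kcal/mol): eight of ten counted steps shift the same way, by anything from -1.8 kcal/mol to -0.9 kcal/mol, so the rule gives the direction rather than the size.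

Worked on this step, -23.9 kcal/mol less 1.1 kcal/mol makes -25.0 kcal/mol; the calculation at B3LYP-D3(BJ)/def2-SVP has -24.9 kcal/mol; the two values lie 0.1 kcal/mol apart, inside the margin; if the 1.1 kcal/mol is left out, the gap comes to 1.0 kcal/mol.

How often such an estimate holds was counted on some computed cases of the class; for further cases it may hold less often.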